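What does the transition state look like when the substrate meets the acetyl dimethylaminopyridinium and the acetate, and how high does it stand?

Let us begin with the drawn structures: `C(C)OC(/C=C\NC(=O)[C@H]([OH:9])C(C)(CO)C)=O.[n+:4]1([C:7](=O)C)ccc(N(C)C)cc1.CC([O-:5])=O>>O=[C:7]([O:9][C@@H](C(N/C=C\C(=O)OCC)=O)C(C)(C)CO)C.O=C([OH:5])C.CN(C)c1cc[n:4]cc1`. Take the left side slowly. In the substrate, H9 sits on O9, a hydroxyl oxygen on the carbon next to the amide carbonyl. That carbon also bears a quaternary carbon with two methyl groups and a hydroxymethyl group. In the acetyl dimethylaminopyridinium, the acetyl carbon C7 is bonded to the ring nitrogen N4, which carries the formal positive charge. The acetate carries its formal negative charge on O5. On the right, O9 bears the acetyl group, O5 bears the former H9, and N4 is a neutral ring nitrogen. Reading across, O9-C7 forms, H9-O5 forms, C7-N4 breaks and O9-H9 breaks.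

What happens here is an acyl transfer from an acyl pyridinium ion to an alcohol, with a carboxylate taking the proton.

Before we look at any calculated value, let me tell you how a forecaster approached this. The forecaster was given the drawings, the changing bonds, the method and what was asked, but no number. The forecaster reasoned that in the gas phase the reactants would lie as a tight ion pair held by Coulomb attraction. It reasoned that charge would be neutralised in the step, and that the acyl pyridinium should be a highly activated electrophile with a very good leaving group. It thought these points should keep the barrier down. It expected the quaternary carbon next to the carbon bearing O9 to hinder the approach somewhat. It expected the amide carbonyl to lower the nucleophilicity of O9 slightly and to make H9 more acidic.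

For the proton, the forecaster reasoned that an alcohol oxygen should be a poor nucleophile until substantially deprotonated. It thought acetate should be a strong base in the gas phase, so H9 should have moved toward O5 in the transition structure. The forecaster judged C7-N4 to be long and weak in the reactant. It expected C7 to pyramidalise under attack and C7-N4 to lengthen further, though the pyridine should not have departed at the saddle point.

Now let us turn to the calculation.

OrbMol v2 (a neural network potential) yielded both geometries and energies. The potential approximates ωB97M-V/def2-TZVPD. Every electronic energy carries a correction from a small network taught on like steps at the potential's target DFT level. One convention matters for everything below: barriers count from the minimum on the reactant side, as gas-phase electronic energy; at the reactant end the molecules lie together as one complex.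

Over the whole step, the calculation finds a reaction energy of -10.6 kcal/mol, between the minima at either end, with the products together as one complex. For the transition state, your first question, it gives a barrier that comes to 7.4 kcal/mol. The blind forecast of 11.0 kcal/mol for the barrier ended up 3.6 kcal/mol too high. The start is one located arrangement of the partners, in one conformer, which need not be the lowest.

Next comes the look of that structure. Bond orders are of Wiberg's kind, from GFN2-xTB. In those terms, the forming side shows O9-C7 with a bond order of 0.26 at the transition state and H9-O5 with a bond order of 0.61. The breaking side shows C7-N4 with a bond order of 0.84 and O9-H9 with a bond order of 0.21.

Lengths complete the picture. The forming bonds appear with O9-C7 at 2.07 Å in the transition state and H9-O5 measuring 1.08 Å at the saddle. Beside them stand O9-C7 measuring 1.38 Å at the product end of the path and H9-O5 measuring 0.98 Å at the path's end.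

The bond to the ring nitrogen deserves a careful look, and the geometries give C7-N4 at 1.47 Å in the path's first minimum and C7-N4 measuring 1.52 Å at the transition state. The guess of 1.70 Å for C7-N4 proved 0.18 Å too long.

Finally, consider the bond to the proton, where the geometries give O9-H9 of length 1.01 Å at the reactant end and O9-H9 measuring 1.39 Å at the transition state. The forecast of 1.25 Å for O9-H9 proved 0.14 Å too short. Zero-point energy is left out of the electronic energies, and a hydrogen moves in this step. A hydrogen bond that is not drawn joins a hydrogen on nitrogen of the substrate that stays on its atom to O5 at the start. At the end of this path the pyridine has left the carbon; a shallow tetrahedral adduct on the way is not ruled out at the reference level.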